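At the reactant end of the path no bond has started to change, so the structures are the place to begin. The reaction as drawn is `COC/[C:7](C)=[S+:4]/[O-:3].COC(=O)[CH:8]=[CH2:9]>>COC[C@@:7]1(C)[S:4][O:3][C@@H:8](C(=O)OC)[CH2:9]1`. As drawn, from left to right, this step is a 1,3-dipolar cycloaddition of a sulfine (a thiocarbonyl oxide) to an alkene.

In the sulfine, C7 carries a methyl group and a methoxymethyl group and is double-bonded to S4. S4 bears the formal positive charge, and O3, bonded to S4, bears the formal negative charge. In the alkene, C8 carries the ester group and is double-bonded to C9, a methylene end. The product shows what must happen. The new bonds are C7-C9 and O3-C8. C7-S4 drops to a single bond, and C9-C8 drops to a single bond. The ring drawn in the product has five atoms: C7, S4, O3, C8 and C9. C7 keeps its methyl and methoxymethyl groups there, C8 keeps the ester group, and the formal charges on S4 and O3 are gone.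

For the path, energies are given in electronic energy at B3LYP-D3(BJ)/def2-SVP in the gas phase, unless something else is named, and a barrier is counted from the complex of the two partners. Likewise, by bond order is meant the Wiberg bond order in the IAO basis.

In the computed path, the pairs to watch are C7 with C9 and O3 with C8: at 24% of the stretch of the path in which the bonds change the electronic energy at B3LYP-D3(BJ)/def2-SVP in the gas phase is 12.5 kcal/mol above the complex of the two partners, with C7-C9 at 2.39 Å (bond order 0.19), O3-C8 at 2.48 Å (0.10).

Where does the transition state lie? The transition state comes at 45% of the stretch of the path in which the bonds change. How high is it? The calculation gives a barrier in electronic energy above the complex of the two partners at B3LYP-D3(BJ)/def2-SVP in the gas phase that comes to 16.1 kcal/mol. Beside it stands a barrier in electronic energy above the complex of the two partners at ωB97M-V/def2-TZVP//B3LYP-D3(BJ)/def2-SVP in the gas phase that comes to 23.6 kcal/mol. In shape this transition state is endo, and its reacting atoms form a ring of five atoms.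

How far have the bonds come by then? Judged by how far the bond changes have come, the transition state is early.

Do the two new bonds change together or one after the other? Along the path C7-C9 changes before O3-C8. Along the path the bonds change in one stage. Bond by bond, C7-C9 reaches half of its change at 46% of the stretch of the path in which the bonds change, and O3-C8 reaches half of its change at 66% of that stretch. Which of the two has come further at the transition state? At the transition state, O3-C8 is less advanced than C7-C9.

C7-C9 and O3-C8 are again the bonds to look at: at 50% of the stretch of the path in which the bonds change the electronic energy at B3LYP-D3(BJ)/def2-SVP in the gas phase is 15.6 kcal/mol above the complex of the two partners, with C7-C9 at 2.00 Å (bond order 0.57), O3-C8 at 2.24 Å (0.31). At 50% of that stretch the path is not yet at its end: the energy there lies 40.6 kcal/mol above the minimum at the product end of the path. In the calculation the step has a reaction energy of -25.0 kcal/mol in electronic energy between the minima at the two ends of the path at B3LYP-D3(BJ)/def2-SVP in the gas phase. The def2-SVP basis is too small for the bonds of oxidised sulfur. B3LYP-D3(BJ)/def2-SVP puts this step's reaction energy too low: on the same geometries ωB97M-V/def2-TZVP gives -21.9 kcal/mol.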